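`C/[N+:8]([O-:9])=[CH:1]/c1cccc(C#N)c1.FC(F)(F)C[C:6]#[CH:4]`

The ring to watch at the saddle point has five atoms, C1, N8, O9, C6 and C4, and they come from this reaction: `C/[N+:8]([O-:9])=[CH:1]/c1cccc(C#N)c1.FC(F)(F)C[C:6]#[CH:4]>>C[N:8]1[O:9][C:6](CC(F)(F)F)=[CH:4][C@H:1]1c1cccc(C#N)c1`. As drawn, from left to right, this step is a 1,3-dipolar cycloaddition of a nitrone to an alkyne.

Look at the two partners as drawn. In the nitrone, N8 carries a methyl group and O9, and C1 carries one hydrogen and an aryl ring with a cyano group on it. In the alkyne, C4 is the end carbon with its hydrogen, and C6 carries a methylene that leads to a trifluoromethyl group. Two bonds form, C1-C4 and O9-C6, and the product is a neutral five-membered ring. C1-N8 drops to a single bond, and C4-C6 stands as a double bond in the product.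

As a synthetic chemist, I want to know two things. How high is the pass for this pair? And how far does that number differ from one level of theory to another?

The saddle point and the minima on both sides were optimised at B3LYP-D3(BJ)/def2-SVP, and every other level here is a single point on those structures. Here the level is B3LYP-D3(BJ)/def2-SVP in the gas phase, energies are told in electronic energy and a barrier is measured from the separated molecules, save where something else is named. On this footing the calculation gives a 9.6 kcal/mol barrier above the separated molecules, in electronic energy at B3LYP-D3(BJ)/def2-SVP in the gas phase. For the whole step it comes to a reaction energy of -45.7 kcal/mol between the separate, relaxed molecules of the two sides, in electronic energy at B3LYP-D3(BJ)/def2-SVP in the gas phase.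

Now keep the same structures and change the basis set. This single point gives a 14.3 kcal/mol barrier above the separated molecules, in electronic energy at B3LYP-D3(BJ)/def2-TZVP//B3LYP-D3(BJ)/def2-SVP in the gas phase. Across the whole step it has a reaction energy of -38.7 kcal/mol between the separate, relaxed molecules of the two sides, in electronic energy at B3LYP-D3(BJ)/def2-TZVP//B3LYP-D3(BJ)/def2-SVP in the gas phase. Put as a shift, going from B3LYP-D3(BJ)/def2-SVP to B3LYP-D3(BJ)/def2-TZVP//B3LYP-D3(BJ)/def2-SVP, in electronic energy in the gas phase, raises the barrier, counted from the separated molecules, by 4.7 kcal/mol.

The last single point changes both the method and the basis set. Here the calculation has a 13.4 kcal/mol barrier above the separated molecules, in electronic energy at M06-2X/6-311+G(d,p)//B3LYP-D3(BJ)/def2-SVP in the gas phase. The whole step comes to a reaction energy of -47.0 kcal/mol between the separate, relaxed molecules of the two sides, in electronic energy at M06-2X/6-311+G(d,p)//B3LYP-D3(BJ)/def2-SVP in the gas phase. Put as a shift once more, going from B3LYP-D3(BJ)/def2-SVP to M06-2X/6-311+G(d,p)//B3LYP-D3(BJ)/def2-SVP, in electronic energy in the gas phase, raises the barrier, counted from the separated molecules, by 3.8 kcal/mol.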